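Here is the problem as it is set. You are given the step `C[C:7](/[N:6]=[C:8](/C)N)=[C:3](C)C>>C[C:7]12[N:6]([C:3]1(C)C)[C:8]2(C)N`, in which one open-chain molecule becomes one bicyclic molecule. Energies are given in electronic energy at B3LYP-D3/TZVP in the gas phase, unless something else is named, and a barrier is counted from the reactant as the data set optimised it on its own. The RGD1 data set reports no path followed from this saddle point at a DFT level; it assigned the saddle point to this reaction with a trained classifier; the energies, at B3LYP-D3/TZVP, are the set's own, and the bond orders and charges are ours, at B3LYP-D3(BJ)/def2-SVP on the set's geometries. How high is the barrier, and which of the two new bonds, C7-C8 or C3-N6, is further along at the transition state?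

Begin with the drawing of the reactant, `C[C:7](/[N:6]=[C:8](/C)N)=[C:3](C)C`. C3 carries two methyl groups and is doubly bonded to C7. C7 carries one methyl group and is singly bonded to N6. N6 is doubly bonded to C8, and C8 carries a methyl group and an amino group. Now look at the product, `C[C:7]12[N:6]([C:3]1(C)C)[C:8]2(C)N`. What has changed? C7-C8 forms and C3-N6 forms. C7-C3 drops to a single bond, and C8-N6 drops to a single bond. The bond between C7 and N6 is there on both sides, so the product holds two three-membered rings that share this edge. The four reacting atoms form a ring of four at the transition state.

What would you say about the barrier with the structures alone? The forecaster reasoned that the reactant gives up two double bonds and the delocalisation linking them. It reasoned that two fused small rings are a poor return for that, so the product should lie high above the reactant. The barrier was expected to stand above that again.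

How high does the product lie? The calculation gives a 46.5 kcal/mol reaction energy in electronic energy at B3LYP-D3/TZVP in the gas phase (between the molecules of the two sides, each as the data set optimised it on its own). For the forward step the calculation gives a barrier of 76.7 kcal/mol in electronic energy at B3LYP-D3/TZVP in the gas phase (above the reactant as the data set optimised it on its own). On the barrier: the blind forecast of 57.0 kcal/mol for the barrier in electronic energy at B3LYP-D3/TZVP in the gas phase (above the reactant as the data set optimised it on its own) was 19.7 kcal/mol too low. For the way back the calculation gives a 30.2 kcal/mol reverse barrier in electronic energy at B3LYP-D3/TZVP in the gas phase (above the product as the data set optimised it on its own).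

Now the two new bonds. The forecaster thought that the lone pair on nitrogen would drive the bond from N6 to C3. It expected that bond to be the more advanced one and the carbon-carbon bond to be the more stretched one.

What does the saddle point look like? The calculated geometry shows lengths of 1.60 Å for C7-C8 and 2.24 Å for C3-N6 at the transition state. On the carbon-carbon distance: the forecast of 2.15 Å for C7-C8 was 0.55 Å too long. On the carbon-nitrogen distance: the forecast of 1.98 Å for C3-N6 was 0.26 Å too short.

Distances are one way of asking; bond orders are another, and you need a definition for them: by bond order is meant the Wiberg bond order in the IAO basis, by charge the IAO charge, at B3LYP-D3(BJ)/def2-SVP on the data set's geometries. On how far each has come: C7-C8 stands at 77% of its change in bond order at the transition state, and C3-N6 stands at 37% of its change in bond order. The forecaster's guess that C3-N6 would be the more advanced bond did not hold. What of the other two changing bonds? The calculation gives a bond order of 1.31 for C7-C3 and a bond order of 1.18 for C8-N6. How evenly do the four changes go? The calculation gives a synchronicity of 0.65 at the transition state.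

In short: a barrier of 76.7 kcal/mol in electronic energy at B3LYP-D3/TZVP in the gas phase (above the reactant as the data set optimised it on its own); C7-C8 further along than C3-N6 at the transition state.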